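How high is the barrier for this ring to leave its chair? Start with the drawing: `c1(cc(C#N)c(O[CH2:2][C@H:6]2[CH2:5][CH2:1][C@H:8]([CH2:7][CH2:3]2)[C:4](O)=O)cc1)-c1ccnc(n1)N`. Reading the labels, the moving part is the saturated ring C6-C5-C1-C8-C7-C3, with C3 bonded back to C6. Everything outside that ring hangs from C6 and C8. C6 carries C2, a methylene whose ether oxygen leads to a benzene ring bearing a nitrile and an aminopyrimidine. C8, across the ring from C6, carries C4, the carboxylic acid carbon. The step is a cyclohexane ring leaving its chair. In the chair, C2 on C6 is equatorial and C4 on C8 is axial. The source of the structures and energies is OrbMol v2, which is a neural network potential. The path starts from this chair, which need not be the lower one.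

The forecaster began from the bare cyclohexane ring and its familiar climb to a half-chair-like barrier and on to a twist-boat, then asked what the substituents changed. The main correction, it reasoned, came from the axial acid, whose gauche-type contacts with axial hydrogens on the C3 and C5 sides strained the starting chair. Leaving the chair ought to ease that strain, because a twist-boat could set both groups at pseudo-equatorial or isoclinal positions, and with energies counted from the strained start, both barrier and end point should sit a little below the parent values. It also noted that the flat acid group could rotate to soften its contacts, which kept that relief limited. The equatorial arm on C6 was judged to go along for the ride, its ether oxygen and its cyanoaryl and aminopyrimidine rings lying too far from the acid for any hydrogen bond to form or break across the ring. Some torsional strain at the crowded flattening step, it allowed, might offset part of the relief at the barrier. On that reasoning it committed to a barrier at the bottom of the parent range and a twist-boat somewhat under the parent value.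

Now for the calculation. The potential aims to copy ωB97M-V with def2-TZVPD. A chair stands at the start and a twist-boat at the end. The total pucker of the ring reads 0.59 Å in the transition state, against 0.56 Å in the chair and 0.78 Å in the twist-boat. The scale is gas-phase electronic energy, from the first minimum. The path crosses a saddle point 10.8 kcal/mol above the start. A single starting conformer underlies the barrier. On the barrier the forecaster named 9.8 kcal/mol, which is 1.0 kcal/mol too low. The step ends 5.7 kcal/mol above its start. The guess for the end minus the start, 4.6 kcal/mol, proved 1.1 kcal/mol too low. The twist-boat then faces a return barrier of 5.1 kcal/mol. This is the first leg of a ring inversion; the way on to the other chair was not computed.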